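Take the bonds to be made and broken in `CC(C)c1cc[c:9]([N+:1]#[C-:3])cc1>>CC(C)c1cc[c:9]([C:3]#[N:1])cc1`: C9-C3 forms and C9-N1 breaks. The step drawn here, read from left to right, is a rearrangement of an isocyanide to a nitrile.

The reactant, `[C-:3]#[N+:1][c:9]1ccc(C(C)C)cc1`, is a para-disubstituted benzene, with an isopropyl group on one ring carbon and an isocyano group on C9, the carbon across the ring from it. C9 has two ring neighbours and bears no hydrogen, and its third partner is N1. N1 has two neighbours, C9 on one side and C3 on the other, and it is drawn with a formal positive charge. C3 is the end atom of the group. Its one neighbour is N1, joined to it by a triple bond; it bears no hydrogen and is drawn with a formal negative charge.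

One molecule goes in and one comes out, and the drawing shows no second reagent. The atom count is the same on both sides. The reacting atoms are three in a row, C9, N1 and C3, and the ring carbon C9 is bonded to N1 of the two-atom unit on the left and to C3 of that unit on the right. The isopropyl group and the other five ring carbons keep the same bonds on both sides.

The product, `CC(C)c1cc[c:9]([C:3]#[N:1])cc1`, has one new bond, C9-C3. C3 now bears C9 and N1, N1 is the end atom with C3 as its one neighbour, the triple bond between those two atoms remains, and the formal charges of the reactant are gone.

Electronic energies in the gas phase, barriers from the reactant at its lowest located minimum; both levels on geometries from B3LYP-D3(BJ)/def2-SVP. At B3LYP/def2-SVP this step's barrier is 41.8 kcal/mol, at B3LYP-D3(BJ)/def2-SVP 42.0 kcal/mol: a move by +0.2 kcal/mol. For that change the class's median is +0.2 kcal/mol over 192 steps computed alike; eight of ten lie between -0.1 kcal/mol and +0.4 kcal/mol; this step lies inside that span. A small median move, +0.2 kcal/mol: on a next step of this class computed alike allow for 0.3 kcal/mol around the barrier at B3LYP/def2-SVP with the median added: so near the sum came to the barrier at B3LYP-D3(BJ)/def2-SVP in eight of ten or more of these steps. For this step the sum is 42.0 kcal/mol and the barrier at B3LYP-D3(BJ)/def2-SVP 42.0 kcal/mol: 0.0 kcal/mol apart, within the allowance.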